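Start with the drawing of `C[C@H:3]1[NH:4]N[C:1](=O)[CH2:5]1`. It is a five-membered ring. C3 carries a methyl group and is bonded to the nitrogen N4 on one side and to the methylene carbon C5 on the other. C5 sits next to the carbonyl carbon C1, and C1 is tied to the second ring nitrogen, which in turn is bonded to N4. N4 and the unlabelled nitrogen each carry a hydrogen.

The products are `C[CH:3]=[CH2:5]` and `O=[C:1]1N[NH:4]1`. Reading one drawing against the other tells which bonds change. C3-N4 breaks and C5-C1 breaks, which frees the three-carbon piece from the ring. C3-C5 rises to a double bond, giving the alkene. N4-C1 forms, and with the nitrogen-nitrogen bond kept this closes a three-membered ring that holds the carbonyl group.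

At the saddle point the reacting atoms C1, N4, C3 and C5 form a ring of four atoms. The saddle point and the minima on either side of it were optimised at B3LYP-D3(BJ)/def2-SVP in the gas phase; each further level is a single point on those geometries.

How high is the barrier for splitting the ring this way? How far apart in energy are the two ends of the path? And what happens to the barrier when the level is changed?

A word on conventions comes before the energies: unless something else is named, an energy here is an electronic energy at B3LYP-D3(BJ)/def2-SVP in the gas phase, and a barrier is counted from the minimum at the reactant end of the path. For the climb to the saddle point the calculation finds a 93.1 kcal/mol barrier in electronic energy above the minimum at the reactant end of the path at B3LYP-D3(BJ)/def2-SVP in the gas phase. Across the whole step comes a reaction energy of 54.5 kcal/mol in electronic energy between the minima at the two ends of the path at B3LYP-D3(BJ)/def2-SVP in the gas phase.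

Next is the level that leaves the dispersion term out, which yields a 92.8 kcal/mol barrier in electronic energy above the minimum at the reactant end of the path at B3LYP/def2-SVP//B3LYP-D3(BJ)/def2-SVP in the gas phase. Set against the geometry's own level, in electronic energy in the gas phase, the change from B3LYP-D3(BJ)/def2-SVP to B3LYP/def2-SVP//B3LYP-D3(BJ)/def2-SVP moves the barrier, counted from the minimum at the reactant end of the path, by 0.2 kcal/mol, which counts as about the same. Between the ends of the path this level has a reaction energy of 52.8 kcal/mol in electronic energy between the minima at the two ends of the path at B3LYP/def2-SVP//B3LYP-D3(BJ)/def2-SVP in the gas phase.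

The remaining level returns a 94.4 kcal/mol barrier in electronic energy above the minimum at the reactant end of the path at M06-2X/def2-TZVP//B3LYP-D3(BJ)/def2-SVP in the gas phase, along with a reaction energy of 52.2 kcal/mol in electronic energy between the minima at the two ends of the path at M06-2X/def2-TZVP//B3LYP-D3(BJ)/def2-SVP in the gas phase. As for the shift, in electronic energy in the gas phase, the change from B3LYP-D3(BJ)/def2-SVP to M06-2X/def2-TZVP//B3LYP-D3(BJ)/def2-SVP raises the barrier, counted from the minimum at the reactant end of the path, by 1.3 kcal/mol.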